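`COc1ccc(/[CH:3]=[CH:5]/[CH2:8][O:2][C:7](C)=[NH:1])cc1`

Notes to self on this one. Start with the ring: at the saddle point of this step the reacting atoms form a ring of six atoms, N1, C7, O2, C8, C5 and C3, in a chair. The step that runs through that ring is `COc1ccc(/[CH:3]=[CH:5]/[CH2:8][O:2][C:7](C)=[NH:1])cc1>>COc1ccc([C@@H:3]([CH:5]=[CH2:8])[NH:1][C:7](C)=[O:2])cc1`.

Go through the two sides atom by atom. On the left, O2 is bonded to C7 and to C8, N1 is doubly bonded to C7, and C3 carries the aryl group and is doubly bonded to C5. On the right, N1 is bonded to C3 and to C7, O2 sits on C7 alone, and C5 is doubly bonded to C8. N1-C3 forms and O2-C8 breaks. C7-O2 rises to a double bond, and N1-C7 drops to a single bond. C8-C5 rises to a double bond, and C5-C3 drops to a single bond. The step drawn here, read from left to right, is a [3,3]-sigmatropic rearrangement of an allylic imidate to an amide (the Overman type).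

The saddle point and the minima on both sides were optimised at B3LYP-D3(BJ)/def2-SVP in the gas phase. Every other level in these notes is a single point on those geometries. Two things are open. How high is the barrier at the level of the optimisation, and what is the reaction energy there? And what do those two quantities come to at each of the other levels?

Convention for these notes: unless something else is named, an energy here is an electronic energy at B3LYP-D3(BJ)/def2-SVP in the gas phase and a barrier is counted from the reactant at its lowest located minimum. For the step as drawn, the calculation has a barrier of 36.3 kcal/mol at B3LYP-D3(BJ)/def2-SVP in the gas phase, in electronic energy, above the reactant at its lowest located minimum. From one end of the step to the other there is a -14.8 kcal/mol reaction energy at B3LYP-D3(BJ)/def2-SVP in the gas phase, in electronic energy, between the reactant and the product, each at its lowest located minimum.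

Same functional, other basis set: B3LYP-D3(BJ)/6-31G(d). On those geometries the step has a barrier of 35.3 kcal/mol at B3LYP-D3(BJ)/6-31G(d)//B3LYP-D3(BJ)/def2-SVP in the gas phase, in electronic energy, above the reactant at its lowest located minimum. For the step as a whole there is a -12.8 kcal/mol reaction energy at B3LYP-D3(BJ)/6-31G(d)//B3LYP-D3(BJ)/def2-SVP in the gas phase, in electronic energy, between the reactant and the product, each at its lowest located minimum. Against the level of the optimisation, in electronic energy in the gas phase, the change from B3LYP-D3(BJ)/def2-SVP to B3LYP-D3(BJ)/6-31G(d)//B3LYP-D3(BJ)/def2-SVP moves the barrier, counted from the reactant at its lowest located minimum, by 1.0 kcal/mol: the two values count as about the same.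

Next, another functional with another basis set: PBE0-D3(BJ)/def2-TZVP. What does the barrier come to with that pair? Computed, the step shows a barrier of 38.3 kcal/mol at PBE0-D3(BJ)/def2-TZVP//B3LYP-D3(BJ)/def2-SVP in the gas phase, in electronic energy, above the reactant at its lowest located minimum. Its two ends are separated by a -13.7 kcal/mol reaction energy at PBE0-D3(BJ)/def2-TZVP//B3LYP-D3(BJ)/def2-SVP in the gas phase, in electronic energy, between the reactant and the product, each at its lowest located minimum. For the shift, in electronic energy in the gas phase, the change from B3LYP-D3(BJ)/def2-SVP to PBE0-D3(BJ)/def2-TZVP//B3LYP-D3(BJ)/def2-SVP raises the barrier, counted from the reactant at its lowest located minimum, by 2.0 kcal/mol.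

Then M06-2X/6-311+G(d,p), on the same geometries. Here the step has a barrier of 42.6 kcal/mol at M06-2X/6-311+G(d,p)//B3LYP-D3(BJ)/def2-SVP in the gas phase, in electronic energy, above the reactant at its lowest located minimum. Reactant and product stand apart by a -13.4 kcal/mol reaction energy at M06-2X/6-311+G(d,p)//B3LYP-D3(BJ)/def2-SVP in the gas phase, in electronic energy, between the reactant and the product, each at its lowest located minimum. As for the shift, in electronic energy in the gas phase, the change from B3LYP-D3(BJ)/def2-SVP to M06-2X/6-311+G(d,p)//B3LYP-D3(BJ)/def2-SVP raises the barrier, counted from the reactant at its lowest located minimum, by 6.3 kcal/mol.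

The remaining level is ωB97X-D/def2-SVP, which keeps the basis set of the optimisation and has a functional of its own. What does the barrier come to on the same geometries? The step has a barrier of 43.1 kcal/mol at ωB97X-D/def2-SVP//B3LYP-D3(BJ)/def2-SVP in the gas phase, in electronic energy, above the reactant at its lowest located minimum. For the two ends there is a -17.2 kcal/mol reaction energy at ωB97X-D/def2-SVP//B3LYP-D3(BJ)/def2-SVP in the gas phase, in electronic energy, between the reactant and the product, each at its lowest located minimum. Last shift of the set: in electronic energy in the gas phase, the change from B3LYP-D3(BJ)/def2-SVP to ωB97X-D/def2-SVP//B3LYP-D3(BJ)/def2-SVP raises the barrier, counted from the reactant at its lowest located minimum, by 6.8 kcal/mol.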